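Let us put the step on the board, `C[C:6](/[CH:5]=[CH:10]\[CH:11]=[C:1](\c1ccncc1)[CH:9]=[CH2:2])=[CH2:3]>>C/[C:6]1=[CH:5]/[CH:10]=[CH:11]\[C:1](c2ccncc2)=[CH:9]/[CH2:2][CH2:3]1`, and begin with the bonds. C2-C3 forms between the two methylene ends of the chain. C6-C3, C10-C5, C1-C11 and C2-C9 each drop to a single bond. C5-C6, C11-C10 and C9-C1 each rise to a double bond. The drawn product is a ring of eight carbon atoms. Two groups sit on the chain: a methyl group on C6, which is joined to C3, and a pyridyl group on C1, which is joined to C9, the neighbour of C2.

So we have questions for the board. What is the length of C2-C3 at the saddle point? How do the bonds along the chain stand there? Where does that point lie between reactant and product? And how high is the climb?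

As drawn, from left to right, this step is an 8 pi electrocyclic ring closure of an octatetraene. The overall barrier would be counted from the lowest conformer of the tetraene; the reactant end of the computed path is a coiled form of the chain that lies above that conformer, so a height counted from that end, like the one given below, is smaller and is not the barrier of the reaction.

We need one convention for the saddle point: by bond order is meant the Wiberg bond order in the IAO basis, by charge the IAO charge, at B3LYP-D3(BJ)/def2-SVP. The optimised structure has C2-C3 measuring 2.34 Å at the transition state, and we set beside it C2-C3 measuring 1.53 Å at the product end of the path. The new bond stands as C2-C3 with a bond order of 0.28 at the transition state, and C2-C3 has covered 24% of the way to its product bond order. At the two ends of the chain, the drawn double bonds appear as C6-C3 with a bond order of 1.53 and C2-C9 with a bond order of 1.58. In the middle of the chain we find C10-C5 with a bond order of 1.52 and C1-C11 with a bond order of 1.45. Among the bonds drawn single in the reactant, we read C5-C6 with a bond order of 1.29, C11-C10 with a bond order of 1.34 and C9-C1 with a bond order of 1.28.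

What about charge on the two methylene ends? One end shows a charge of -0.25 e on C2 at the reactant end of the path, beside a charge of -0.24 e on C2 at the transition state. The other shows a charge of -0.27 e on C3 at the reactant end of the path, beside a charge of -0.25 e on C3 at the transition state.

That lets us place the saddle point on the path: this is an early transition state.

Now for the energies: energies are given in electronic energy at ωB97M-V/def2-TZVP//B3LYP-D3(BJ)/def2-SVP in the gas phase and a barrier is counted from the minimum at the reactant end of the path, unless something else is named. The calculation gives a barrier of 5.2 kcal/mol in electronic energy above the minimum at the reactant end of the path at ωB97M-V/def2-TZVP//B3LYP-D3(BJ)/def2-SVP in the gas phase. For the end of the step, we write down a -27.4 kcal/mol reaction energy in electronic energy between the minima at the two ends of the path at ωB97M-V/def2-TZVP//B3LYP-D3(BJ)/def2-SVP in the gas phase.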